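Start with what sits on the reacting atoms of `C[C:3](Cl)=[C:2]=O.CC(C)[CH:4]=[C:5]=O>>CC(C)[C@H:4]1[C:2](=O)[C@@:3](C)(Cl)[C:5]1=O`. On the left, C3 bears a methyl group and a chlorine, and C2 next to it bears only the oxygen. On the right, C4 bears an isopropyl group and a hydrogen, and C5 next to it bears only the oxygen. The step drawn here, read from left to right, is a [2+2] cycloaddition of two ketenes to a cyclobutane-1,3-dione. Which atoms join? You link each substituted end to the carbonyl carbon of the other molecule: C3-C5 forms, and C2-C4 forms. What becomes of the double bonds between those carbons? C3-C2 drops to a single bond, and C4-C5 drops to a single bond. And what do you get? You get `CC(C)[C@H:4]1[C:2](=O)[C@@:3](C)(Cl)[C:5]1=O`, with a new four-membered carbon ring in which C2 and C5 are ketone carbons on opposite corners, C3 is a ring carbon with four single bonds, one of them to chlorine, and C4 is a ring carbon bearing one hydrogen. C3 and C4 are stereocentres as drawn.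

Both barriers are electronic energies in the gas phase, counted from the separated molecules, on geometries from B3LYP-D3(BJ)/def2-SVP. -1.4 kcal/mol: by so much this step's barrier moves from M06-2X/def2-TZVP, 21.0 kcal/mol, to ωB97M-V/def2-TZVP, 19.6 kcal/mol. In its class 51 steps are computed alike, median move -0.4 kcal/mol; eight of ten of those steps lie between -1.4 kcal/mol and +0.1 kcal/mol: this step lies at the lower edge of that span. In the median the class hardly moves, by -0.4 kcal/mol: what matters is the allowance; on a next step computed alike the M06-2X/def2-TZVP barrier and the class's median together estimate the barrier that ωB97M-V/def2-TZVP would give, allowance 1.0 kcal/mol: the sum lay that near in eight of ten or more of the steps counted. Taken as it is, this step's barrier at M06-2X/def2-TZVP misses the one at ωB97M-V/def2-TZVP by 1.4 kcal/mol; once the median is added the distance is 1.0 kcal/mol (the sum: 20.6 kcal/mol): within the allowance. This step belongs to the 51 steps counted.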